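In `C[C:5](C)=[S+:9][O-:6]`, carbon C5 carries two methyl groups and is doubly bonded to S9, which bears the formal positive charge, while O6 on S9 bears the formal negative charge. The partner `C[C:8]#[C:4]c1ccc([N+](=O)[O-])cc1` is an alkyne with a methyl group on C8 and a para-nitrophenyl group on C4. C5 and O6 are the two ends of a three-atom unit, and each must bond to one carbon of the triple bond, closing a five-membered ring with S9 and O6 adjacent. The fork lies in which alkyne carbon goes to which end. On path 1, `C[C:5](C)=[S+:9][O-:6].C[C:8]#[C:4]c1ccc([N+](=O)[O-])cc1>>C[C:5]1(C)[S:9][O:6][C:4](c2ccc([N+](=O)[O-])cc2)=[C:8]1C`, C5-C8 and O6-C4 form, and the methyl-bearing alkyne carbon ends up beside the dimethyl carbon in `CC1=C(c2ccc([N+](=O)[O-])cc2)OSC1(C)C`. On path 2, `C[C:5](C)=[S+:9][O-:6].C[C:8]#[C:4]c1ccc([N+](=O)[O-])cc1>>C[C:5]1(C)[S:9][O:6][C:8](C)=[C:4]1c1ccc([N+](=O)[O-])cc1`, C5-C4 and O6-C8 form, and the aryl-bearing alkyne carbon ends up beside the dimethyl carbon in `C[C:8]1=[C:4](c2ccc([N+](=O)[O-])cc2)[C:5](C)(C)[S:9][O:6]1`. In both products S9 lies between C5 and O6.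

From the structures one would expect the nitrophenyl group to pull electron density through the alkyne and leave C8 as its electron-poor carbon. The forecaster reasoned that C5 would be the more nucleophilic end (probably a mistake, as that end is more likely the oxygen) and so would bond to C8 first, while C4 would pass its developing charge into the aryl ring until O6 closed onto it. The forecaster argued that path 2 would bring C5 and its two methyl groups up against the carbon carrying the aryl group, while path 1 would pair C5 with the carbon carrying only a methyl group. The forecaster expected that path 1 would have the lower barrier.

What follows is electronic energy at ωB97M-V/def2-TZVP on geometries from B3LYP-D3(BJ)/def2-SVP in the gas phase wherever nothing else is named, with each barrier counted from the separated molecules. On the order of the two barriers, the blind forecast that path 1 would have the lower barrier does not hold: the barrier in electronic energy above the separated molecules at ωB97M-V/def2-TZVP//B3LYP-D3(BJ)/def2-SVP in the gas phase on path 2, 22.4 kcal/mol, is lower than that on path 1, 25.7 kcal/mol. The blind forecast of 2.5 kcal/mol for the gap by which path 1 would lie below the other, both barriers taken in electronic energy above the separated molecules at ωB97M-V/def2-TZVP//B3LYP-D3(BJ)/def2-SVP in the gas phase, came out 5.8 kcal/mol too large. The barrier in electronic energy above the separated molecules at ωB97M-V/def2-TZVP//B3LYP-D3(BJ)/def2-SVP in the gas phase of path 1 lies 3.3 kcal/mol above that of path 2, and path 2 is favoured over path 1, of the paths computed. On the product side, the reaction energy in electronic energy between the separate, relaxed molecules of the two sides at ωB97M-V/def2-TZVP//B3LYP-D3(BJ)/def2-SVP in the gas phase on path 1, -44.7 kcal/mol, is higher than that on path 2, -46.5 kcal/mol.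

For the transition states, the bond orders are of Wiberg's kind, in the IAO basis and the charges are IAO charges, at B3LYP-D3(BJ)/def2-SVP. The transition state is early in both paths, and the two paths are about the same in the mean share of their change in bond order that the two forming bonds have made and the charge on C5, all at the transition state. On path 1 the two new bonds can be set against each other: at the transition state of path 1, C5-C8 is further along than O6-C4. The balance between the forming bonds differs as well: the synchronicity at the transition state of path 2, 0.79, is larger than that at the transition state of path 1, 0.73. The alkyne carbons of path 1 show a charge of -0.06 e on C8 at the transition state of path 1 and a charge of 0.02 e on C4. Those of path 2 show a charge of -0.14 e on C4 at the transition state of path 2 and a charge of 0.09 e on C8. Oxygen O6 differs too: the charge on O6 at the transition state of path 2, -0.66 e, is more positive than that at the transition state of path 1, -0.71 e. Does this charge go along with the barrier?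

In this pair the lower barrier in electronic energy above the separated molecules at ωB97M-V/def2-TZVP//B3LYP-D3(BJ)/def2-SVP in the gas phase goes with the less negative charge on O6 at the transition state.

One pair of barriers remains: the barrier in electronic energy above the separated molecules at B3LYP-D3(BJ)/def2-SVP in the gas phase on path 2, 11.3 kcal/mol, is lower than that on path 1, 15.5 kcal/mol.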